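`COc1ccc([C:4]2=[CH:5][C:7](=O)[C@@H:8]2F)cc1`

The reactant is a four-membered ring that holds a ketone. Its substituents are few, and all of them sit on or next to atoms that take part in the step. C4 bears a para-methoxyphenyl group and is joined by the ring double bond to C5, which bears a hydrogen. C5 is bonded to C7, the carbonyl carbon, whose oxygen lies outside the ring. C8 closes the ring between C7 and C4 and is the one stereocentre of the molecule, with a fluorine and a hydrogen on it. The step as drawn runs `COc1ccc([C:4]2=[CH:5][C:7](=O)[C@@H:8]2F)cc1>>COc1ccc(/[C:4]([CH:5]=[C:7]=O)=[CH:8]/F)cc1`.

The step drawn here, read from left to right, is an electrocyclic ring opening of a cyclobutenone to a vinylketene.

Comparing the two sides of the arrow, C7-C8 breaks. C7-C5 rises to a double bond, which leaves C7 doubly bonded to both C5 and its oxygen. C4-C8 rises to a double bond, and C5-C4 drops to a single bond. In the drawn product the fluorine stays on C8 and the aryl group stays on C4. The fluorine therefore stands on one end of the bond that breaks, with the aryl group one atom along.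

Loss of the four-membered ring should lower the barrier. The forecaster reasoned that the aryl group on C4 would donate electron density and stabilise the transition state somewhat. The fluorine on C8 was mistakenly expected to rotate outward and so add no penalty (the drawn product has it cis to C5, which means that it rotates inward), and its electron-withdrawing character should weaken C7-C8 slightly. The forecaster thought that the ketene would be a reasonably stable cumulene conjugated with the aryl diene, and that the reaction should lie close to thermoneutral or be mildly favourable. That balance was expected to place the transition state near the middle of the path. The forecaster pictured a single smooth energy profile with one maximum, in which bond breaking and rotation would occur together. The forecaster concluded that the barrier would lie somewhat below that of an unsubstituted cyclobutene opening, that the transition state would be central and that the path would run in one stage.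

The calculation now takes over, and two conventions apply to everything that comes next. Energies are given in electronic energy at B3LYP-D3(BJ)/def2-SVP in the gas phase, unless something else is named, and a barrier is counted from the minimum at the reactant end of the path. Charges are IAO charges and bond orders are Wiberg bond orders in the IAO basis.

How far has the ring bond between C7 and C8 stretched on the climb, and what has the climb cost by then? At 27% of the stretch of the path in which the bonds change the electronic energy at B3LYP-D3(BJ)/def2-SVP in the gas phase is 25.4 kcal/mol above the minimum at the reactant end of the path, with C7-C8 at 1.87 Å (bond order 0.69).

The next thing to ask is how high the path goes. The height at the transition state comes out as a barrier of 34.0 kcal/mol in electronic energy above the minimum at the reactant end of the path at B3LYP-D3(BJ)/def2-SVP in the gas phase. Beside it stands a barrier of 37.1 kcal/mol in electronic energy above the minimum at the reactant end of the path at ωB97M-V/def2-TZVP//B3LYP-D3(BJ)/def2-SVP in the gas phase. The blind forecast of 27.0 kcal/mol for the barrier in electronic energy above the minimum at the reactant end of the path at B3LYP-D3(BJ)/def2-SVP in the gas phase lies 7.0 kcal/mol under the calculated value.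

Where along the stretch does that maximum stand? The transition state lies at 56% of the stretch of the path in which the bonds change. For the bond that breaks, C7-C8 reaches half of its change at 49% of that stretch. Turning to the position of the saddle point, the blind forecast that the transition state would be central holds: judged by how far the bond changes have come, the transition state is central.

How many stages does the path have? The forecast that the path would run in one stage holds: the path has a single stage.

The remaining look is at the same bond on the far side of the transition state. At 99% of the stretch of the path in which the bonds change the electronic energy at B3LYP-D3(BJ)/def2-SVP in the gas phase is 21.5 kcal/mol above the minimum at the reactant end of the path, with C7-C8 at 2.49 Å (bond order 0.10).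

At 99% of that stretch the path is not yet at its end: the energy there lies 21.5 kcal/mol above the minimum at the product end of the path. The calculation gives a reaction energy of 0.0 kcal/mol in electronic energy between the minima at the two ends of the path at B3LYP-D3(BJ)/def2-SVP in the gas phase.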